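Start with the groups around the reacting atoms. In `COC(=O)C[C:2]#[N+:3][S-:1]`, C2 carries a methylene that leads on to a methyl ester, N3 bears the formal plus charge, and S1, at the end of the chain, bears the formal minus charge. In `C[C:5](CC#N)=[CH2:7]`, C5 carries a methyl group and a methylene with a cyano group on it, and C7 is an unsubstituted methylene end. The product as drawn is `COC(=O)C[C:2]1=[N:3][S:1][C@@:5](C)(CC#N)[CH2:7]1`.

The step drawn here, read from left to right, is a 1,3-dipolar cycloaddition of a nitrile sulfide to an alkene.

Two bonds form: C2-C7 joins the nitrile carbon to the methylene end, and S1-C5 joins the sulfur to the substituted alkene carbon. C7-C5 drops to a single bond. C2-N3 is drawn triple in the nitrile sulfide and double in the product. The product ring has five members: C2, N3, S1, C5 and C7. Neither N3 nor S1 carries a formal charge there. C5 now bears S1, C7, the methyl group and the cyano-bearing methylene, and it is drawn as a stereocentre with a defined configuration.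

Nothing was optimised in a solvent model: the gas-phase geometries are kept, and the energy in such a model is computed on them as they are; the level is B3LYP-D3(BJ)/def2-SVP throughout, and the kind of energy is electronic; each barrier stands above the separated molecules. In the gas phase this step's barrier is 3.7 kcal/mol; in a conductor-like polarizable continuum model of acetonitrile it is 6.8 kcal/mol, a shift of +3.1 kcal/mol with the change of medium. Among the steps counted for the class, 570 in all, this change of medium moves the barrier by +2.6 kcal/mol in the median; +1.7 kcal/mol to +4.4 kcal/mol covers eight of ten steps; this step belongs to those counted and lies within that span. If a further step of this class is in question, the class's rule gives that step's barrier in the conductor-like model of acetonitrile as the one in the gas phase plus 2.6 kcal/mol; the margin that goes with the estimate is 1.8 kcal/mol (so far does the span reach from its median); no error of a continuum model is in that margin, only the spread of the shift; at 1.8 kcal/mol the margin is over half of the median's 2.6 kcal/mol: the rule says which way the barrier shifts rather than how far. Taking this step as the case, 3.7 kcal/mol plus 2.6 kcal/mol is 6.3 kcal/mol; in the conductor-like model of acetonitrile the calculation finds 6.8 kcal/mol; the two lie 0.5 kcal/mol apart, inside the margin; had nothing been added, 3.1 kcal/mol would lie between the two.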